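On seeing `[H]/N=[C:6](\[NH:2][NH:1][NH2:7])[CH3:5]`, the forecaster thought of a fragmentation through a ring of reacting atoms. The drawn structures fix the outline. H7 sits on the terminal nitrogen N7 of a chain of three nitrogen atoms, N7, N1 and N2. N2 is joined to C6, and C6 carries the methyl carbon C5 and an imine nitrogen. To reach the products `[CH4:5]`, `N=[C:6]=[NH:2]` and `[H]/[N:7]=[N:1]/[H]`, the bond C5-H7 forms, while N7-H7, N1-N2 and C5-C6 break. The six atoms H7, N7, N1, N2, C6 and C5 close the ring at the transition state.

The forecaster reasoned that cleaving a single bond between C6 and a methyl carbon would be demanding, since it expected neither radical nor ionic stabilisation for the departing carbon. The forecaster argued that the methyl carbon would offer no acidic or basic character to ease the arrival of the hydrogen. Some relief was expected from the amidine unit: the lone pair on N2 should meet the electron demand that would develop at C6 as the methyl group leaves. The forecaster also thought that the growing double bond between N1 and N7 would reduce the cost of parting N1 from N2. Even so, a transfer of hydrogen from nitrogen to an unactivated carbon should, in the forecaster's view, cost more than a simple polar step, and the guessed barrier was set on that reasoning. For the geometry, the forecaster expected the bond from C6 to the methyl carbon to be strongly stretched, since it judged this breaking to be the hardest part. The forecaster reasoned that the hydrogen transfer would have to be far along before C5 could accept H7, and it pictured H7 roughly midway on its journey from N7. With breaking and making both partly done, the transition state was expected to be central.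

The optimised saddle point is a first-order one, with a single imaginary frequency of 838i cm-1. Within that mode, C5-H7 makes up 57% of the stretching of the four forming and breaking bonds in the imaginary mode, and N7-H7 makes up 29% of the stretching of the four forming and breaking bonds in the imaginary mode. The bond to the methyl group starts from a C5-C6 distance of 1.51 Å at the reactant end of the path. At the saddle point the calculation finds a C5-C6 distance of 2.25 Å at the transition state. For this carbon-carbon separation, the forecast of 2.15 Å for C5-C6 was 0.10 Å too short, which counts as a hit. The bond that holds the migrating hydrogen starts from an N7-H7 distance of 1.03 Å at the reactant end of the path. The saddle point geometry has an N7-H7 distance of 1.13 Å at the transition state, opposite a C5-H7 distance of 1.57 Å. The forecast of 1.35 Å for N7-H7 was 0.22 Å too long. The third breaking bond goes from an N1-N2 distance of 1.39 Å at the reactant end of the path to an N1-N2 distance of 2.08 Å at the transition state.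

How far each bond has come is a matter of bond orders, and here the charges are IAO charges and the bond orders are of Wiberg's kind, in the IAO basis, at B3LYP-D3(BJ)/def2-SVP. Among the heavy-atom bonds, N1-N2 has covered 69% of the way to its product bond order at the transition state, and C5-C6 has covered 62% of the way to its product bond order. For the two bonds to hydrogen, N7-H7 has covered 31% of the way to its product bond order, and C5-H7 has covered 26% of the way to its product bond order. The methyl carbon carries a charge of -0.41 e on C5 at the reactant end of the path and a charge of -0.59 e on C5 at the transition state. Over the whole set, the four forming and breaking bonds have made 47% of their change in bond order on average. As to where the saddle point lies on the path, the blind forecast that the transition state would be central holds: the saddle point is central.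

What remains is the height of the saddle point. On the convention for energies: barriers are counted from the minimum at the reactant end of the path; unless something else is named they are given in electronic energy, in the gas phase, at M06-2X/def2-TZVP//B3LYP-D3(BJ)/def2-SVP. The computed climb from `[H]/N=C(/C)NNN` amounts to a barrier of 99.2 kcal/mol in electronic energy above the minimum at the reactant end of the path at M06-2X/def2-TZVP//B3LYP-D3(BJ)/def2-SVP in the gas phase. Against this value, the blind forecast of 44.0 kcal/mol for the barrier in electronic energy above the minimum at the reactant end of the path at M06-2X/def2-TZVP//B3LYP-D3(BJ)/def2-SVP in the gas phase was 55.2 kcal/mol too low.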